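What the forecaster could see was the pair of drawn molecules, the list of bonds that change, and the method to be used; what it could not see was any energy, any length, any bond order from the calculation. The drawn reaction is `C#C[C:9](C)=[O:8].[H]/N=[CH:7]/[NH2:2]>>C#C[CH:9](C)[OH:8].N=[C:7]=[NH:2]`. To fix the names, partner A is `[H]/N=[CH:7]/[NH2:2]`, which bears N2, H2, H7 and C7, and partner B is `C#C[C:9](C)=[O:8]`, which bears O8 and C9. Read off the drawings, two hydrogens move across. C7-H7 breaks and C9-H7 forms, which carries H7 from one carbon to the other. N2-H2 breaks and O8-H2 forms, which carries H2 from nitrogen to oxygen. The ketone ends as the alcohol `C#C[CH:9](C)[OH:8]`, and what remains of the other molecule is `N=[C:7]=[NH:2]`. The reacting atoms N2, H2, O8, C9, H7 and C7 close a ring of six atoms at the transition state.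

The forecaster reasoned that the two transfers would support each other and pass through a single saddle point. It reasoned that the alkyne next to the carbonyl group should make C9 a readier taker of H7, and that this should bring the barrier down relative to a plain ketone. Against that, the forecaster argued that the hydrogen-giving molecule would pay for its change of bonding and for parting with a strong bond to hydrogen. Its barrier was guessed toward the bottom of the range it thought usual for such transfers between neutral molecules in the gas phase. For the geometry, the forecaster expected a carbon-to-carbon transfer of hydrogen to show a well stretched forming bond to C9. The forecaster thought the move of H2 to oxygen would run further, so that the forming bond to O8 should be the shorter of the two. With the overall reaction assumed close to thermoneutral, the forecaster concluded that the transition state would be central.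

Now the optimised saddle point, starting with the carbon side of the ring. It has a C9-H7 distance of 1.31 Å at the transition state, set against a C7-H7 distance of 1.40 Å. On that forming bond, the forecast of 1.45 Å for C9-H7 is 0.14 Å longer than the calculated value and counts as a hit. On the oxygen side the structure shows an O8-H2 distance of 1.20 Å and an N2-H2 distance of 1.26 Å. The forecast of 1.25 Å for O8-H2 is 0.05 Å longer than the calculated value and counts as a hit.

Lengths alone do not say how much bonding has moved, and for that a convention is needed: by bond order is meant the Wiberg bond order in the IAO basis, by charge the IAO charge, at B3LYP-D3(BJ)/def2-SVP. Counted this way, C9-H7 stands at 56% of its change in bond order at the transition state, and C7-H7 stands at 58% of its change in bond order. For the other hydrogen, O8-H2 stands at 51% of its change in bond order, and N2-H2 stands at 50% of its change in bond order. By this measure, the guess that the move of H2 would run further does not hold: H7 is slightly ahead. Over the whole ring, the four forming and breaking bonds have made 54% of their change in bond order on average, and the calculation assigns a synchronicity of 0.96 at the transition state. As to where the saddle point lies along the way, the blind forecast that the transition state would be central holds: the saddle point is central.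

That leaves the height of the climb. The convention for the energies comes in here: barriers are counted from the separated molecules; unless something else is named they are given in electronic energy, in the gas phase, at ωB97M-V/def2-TZVP//B3LYP-D3(BJ)/def2-SVP. The cost can be split between the two molecules, and the electronic distortion energy of partner B at B3LYP-D3(BJ)/def2-SVP in the gas phase, 19.2 kcal/mol, is smaller than that of partner A, 61.3 kcal/mol. Set against these costs is an electronic interaction energy of -42.9 kcal/mol between the two distorted partners at the transition state at B3LYP-D3(BJ)/def2-SVP in the gas phase. The reaction as a whole has a reaction energy in electronic energy between the separate, relaxed molecules of the two sides at ωB97M-V/def2-TZVP//B3LYP-D3(BJ)/def2-SVP in the gas phase that comes to 9.3 kcal/mol. At this level, the reaction is more uphill than the forecaster's guess of close to thermoneutral. For the climb itself the calculation finds a barrier of 47.7 kcal/mol in electronic energy above the separated molecules at ωB97M-V/def2-TZVP//B3LYP-D3(BJ)/def2-SVP in the gas phase. The blind forecast of 28.0 kcal/mol for the barrier in electronic energy above the separated molecules at ωB97M-V/def2-TZVP//B3LYP-D3(BJ)/def2-SVP in the gas phase lies 19.7 kcal/mol under the calculated value.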